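The forecaster could see the drawing and the list of bonds that change, along with the level and the medium, and none of the numbers behind them. Its whole starting point was this step: `C[C@H:9]1[C:3](=[O:8])[CH2:6][CH:4]=[C:7]1Br>>C/[CH:9]=[C:7](\Br)[CH:4]=[CH2:6].[C-:3]#[O+:8]`. The step drawn here, read from left to right, is a cheletropic loss of carbon monoxide from a cyclic ketone to a diene.

Read the starting ketone the way you would read any drawing. The ketone `C[C@H:9]1[C:3](=[O:8])[CH2:6][CH:4]=[C:7]1Br` is a five-membered ring. Going round it from the carbonyl carbon C3, one meets the methylene C6, then C4 and C7, joined by the ring double bond, then C9, and back to C3. O8 is the carbonyl oxygen on C3. C7 carries the bromine and C9 carries the methyl group. Two ring bonds break, C9-C3 and C6-C3, and C3 departs with its oxygen as `[C-]#[O+]`. What stays is the open chain, the diene `[CH2:6]=[CH:4]/[C:7](Br)=[CH:9]/C`. In that diene C9-C7 rises to a double bond and C4-C6 rises to a double bond, while C7-C4 drops to a single bond. The methyl group stays on C9 and the bromine stays on C7.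

The forecaster reasoned that two carbon-carbon single bonds had to go, with only diene conjugation and the strong triple bond of the leaving molecule to pay for them. It concluded that a ring like this should need strong heating, and it fixed its figure for the barrier on that ground. The forecaster reasoned that the methyl group would help C9 carry the radical-like character developing there. The forecaster expected C9-C3 to be the more stretched of the two bonds, with C6-C3 somewhat less stretched. It reasoned that the bromine on C7 should help the same side a little, which is probably mistaken, since radical character at C9 would spread to C4 and not to C7, the middle carbon of that allyl unit. The forecaster thought both bonds would have to stretch well past a normal single bond before carbon monoxide and the diene were formed. It also judged the step roughly level to uphill in electronic energy. On both counts the forecaster expected a late transition state.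

Now the height of the step. Unless something else is named, an energy here is an electronic energy at ωB97M-V/def2-TZVP on geometries from B3LYP-D3(BJ)/def2-SVP in the gas phase, and a barrier is counted from the reactant at its lowest located minimum. For this ketone the calculation arrives at a barrier in electronic energy above the reactant at its lowest located minimum at ωB97M-V/def2-TZVP//B3LYP-D3(BJ)/def2-SVP in the gas phase that comes to 54.5 kcal/mol. The blind forecast of 52.0 kcal/mol for the barrier in electronic energy above the reactant at its lowest located minimum at ωB97M-V/def2-TZVP//B3LYP-D3(BJ)/def2-SVP in the gas phase came out 2.5 kcal/mol too low. The ledger of the whole step shows a 23.2 kcal/mol reaction energy in electronic energy between the separate, relaxed molecules of the two sides at ωB97M-V/def2-TZVP//B3LYP-D3(BJ)/def2-SVP in the gas phase.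

Next come the two bonds that have to go, starting on the side of the methyl group. There the ring bond goes from C9-C3 at 1.54 Å at the reactant end of the path to C9-C3 at 2.12 Å at the transition state. The forecast of 2.25 Å for C9-C3 came out 0.13 Å too long, which counts as a hit. Now the methylene side, where the ring bond goes from C6-C3 at 1.53 Å at the reactant end of the path to C6-C3 at 2.12 Å at the transition state. The forecast of 2.10 Å for C6-C3 came out 0.02 Å too short, which counts as a hit. Side by side, C9-C3 at the transition state, 2.12 Å, and C6-C3, 2.12 Å, are about the same.

How far have the bonds come by then? For the next numbers, by bond order is meant the Wiberg bond order in the IAO basis, by charge the IAO charge, at B3LYP-D3(BJ)/def2-SVP. The two bonds to the carbonyl carbon show a bond order of 0.40 for C9-C3 at the transition state and a bond order of 0.41 for C6-C3. The chain that becomes the diene carries a bond order of 1.37 for C9-C7, a bond order of 1.41 for C4-C6 and a bond order of 1.42 for C7-C4. The departing carbonyl has a bond order of 2.26 for C3-O8.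

Charges come next, starting at the carbon that leaves, where the calculation has C3 with a charge of 0.39 e at the reactant end of the path and then C3 with a charge of 0.21 e at the transition state. At the methyl end of the chain the pair is C9 with a charge of -0.15 e at the reactant end of the path and C9 with a charge of -0.11 e at the transition state. At the methylene end the pair is C6 with a charge of -0.30 e at the reactant end of the path and C6 with a charge of -0.27 e at the transition state.

In the calculation, the path runs in one stage. For the timing of the two ring bonds, along the path C9-C3 and C6-C3 change together, and at the transition state, C9-C3 and C6-C3 are about equally far along. The two breaking bonds have made 58% of their change in bond order on average at the transition state. The blind forecast that the transition state would be late does not hold: this is a central transition state.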